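How close can someone come to this step's barrier and geometry from the drawing alone, and in which direction does such a forecast miss?

Let us take it slowly, beginning with what the forecaster had in hand and what it lacked. It saw the structures, the bonds that change, the level, the medium and what was asked, and it saw no number of the calculation. Here is the drawing it worked from: `CN(C)C(=O)c1ccc[c:4]([N+:1]#[C-:5])c1>>CN(C)C(=O)c1ccc[c:4]([C:5]#[N:1])c1`.

As drawn, from left to right, this step is a rearrangement of an isocyanide to a nitrile.

Read the drawing with me. The molecule has a six-membered ring with two substituents. On the left, the ring carbon C4 carries N1, and N1 is triply bonded to C5, which stands at the end of the chain. N1 bears a formal plus charge and C5 a formal minus charge. On the right, C4 carries C5, and C5 is triply bonded to N1, which now stands at the end, with no formal charge on either atom. So C4-C5 forms and C4-N1 breaks, while N1 and C5 stay joined on both sides. The dimethylamide group sits meta to C4 and is the same on both sides.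

Now follow the thinking that came from this. The forecaster pictured C4 moving from N1 over to C5 through a triangle. It reasoned that C4 would bridge both atoms at the top of the climb. The forecaster argued that the aryl ring would help that bridging through its pi system. The forecaster judged that the meta dimethylamide group should raise the barrier only slightly. The forecaster reasoned that the main cost would be bending the linear unit into a triangle. The forecaster guessed a barrier from that cost. For the geometry, the forecaster expected both distances to be stretched well beyond their values in the two molecules. It reasoned that the exothermic shift would keep the breaking bond slightly shorter than the forming one. The forecaster concluded that the saddle point would be central, since both partial bonds should be present to a comparable degree.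

Now let us go through the calculation, one item at a time. The climb has a top, and it carries a single imaginary frequency of 398i cm-1. As for the route, along the path the bonds change in one stage.

Energies come next, and what follows is free energy (low modes after Grimme, 1 atm) at ωB97M-V/def2-TZVP on geometries from B3LYP-D3(BJ)/def2-SVP in the gas phase wherever nothing else is named, with each barrier counted from the reactant at its lowest located minimum. The step as a whole carries a -19.3 kcal/mol reaction energy in free energy (low modes after Grimme, 1 atm) between the separate, relaxed molecules of the two sides at ωB97M-V/def2-TZVP//B3LYP-D3(BJ)/def2-SVP in the gas phase. Now turn to the climb itself, the quantity you asked about. The barrier in free energy (low modes after Grimme, 1 atm) above the reactant at its lowest located minimum in the gas phase, always with the saddle point and the minima on both sides as optimised at B3LYP-D3(BJ)/def2-SVP, comes to 40.6 kcal/mol at B3LYP-D3(BJ)/def2-SVP, 37.4 kcal/mol at B3LYP-D3(BJ)/6-31G(d), 36.3 kcal/mol at PBE0-D3(BJ)/def2-TZVP, 37.4 kcal/mol at ωB97X-D/def2-TZVP and 35.6 kcal/mol at ωB97M-V/def2-TZVP. The blind forecast of 36.0 kcal/mol for the barrier in free energy (low modes after Grimme, 1 atm) above the reactant at its lowest located minimum at ωB97M-V/def2-TZVP//B3LYP-D3(BJ)/def2-SVP in the gas phase was 0.4 kcal/mol too high, which counts as a hit.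

You may also ask what the surrounding medium does to the climb. Going from the gas phase to the SMD (solvation model based on density) continuum model of acetonitrile at B3LYP-D3(BJ)/def2-SVP, in electronic energy, moves the barrier, counted from the reactant at its lowest located minimum, by 0.4 kcal/mol, which counts as about the same. For the second medium, going from the gas phase to the SMD (solvation model based on density) continuum model of toluene at B3LYP-D3(BJ)/def2-SVP, in electronic energy, moves the barrier, counted from the reactant at its lowest located minimum, by 0.2 kcal/mol, which counts as about the same.

Back to the two bonds, one at a time, starting with the one that breaks. The path takes this bond from a C4-N1 distance of 1.38 Å at the reactant end of the path to a C4-N1 distance of 1.79 Å at the transition state. The forecast of 1.80 Å for C4-N1 was 0.01 Å too long, which counts as a hit. The bond that forms has its own pair of values, a C4-C5 distance of 1.44 Å at the product end of the path and a C4-C5 distance of 1.64 Å at the transition state. The forecast of 1.86 Å for C4-C5 was 0.22 Å too long.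

Look next at the motion itself at the top of the climb. Of the stretching of the two forming and breaking bonds in the imaginary mode, C4-N1 makes up 81%.

Last comes the look of the structure as a whole. As to terms, by bond order is meant the Wiberg bond order in the IAO basis, by charge the IAO charge, at B3LYP-D3(BJ)/def2-SVP. On the ring atom, the calculation has a charge of 0.09 e on C4 at the reactant end of the path and a charge of 0.10 e on C4 at the transition state. The nitrogen carries a charge of -0.10 e on N1 at the reactant end of the path and a charge of -0.17 e on N1 at the transition state. The atom C5 has a charge of -0.07 e on C5 at the reactant end of the path and a charge of -0.07 e on C5 at the transition state. The two changing bonds stand at a bond order of 0.69 for C4-C5 and a bond order of 0.44 for C4-N1. Put as progress, C4-C5 has made 62% of its change in bond order, and C4-N1 has made 60% of its change in bond order. The two forming and breaking bonds have made 61% of their change in bond order on average. The blind forecast that the transition state would be central does not hold: the saddle point is late.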